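I read the groups off the drawing: `Cl/[C:7]([CH:1]=[CH2:3])=[CH:6]/[CH3:5]>>Cl/[C:7](=[CH:1]/[CH3:3])[CH:6]=[CH2:5]`. C5 is a methyl carbon and carries H5. C3 is a methylene end, joined to C1. Chlorine sits on C7, the middle atom of the chain C5, C6, C7, C1, C3. H5-C5 breaks and H5-C3 forms. C6-C7 drops to a single bond, and so does C1-C3. C5-C6 rises to a double bond, and so does C7-C1.

As drawn, from left to right, this step is a [1,5]-sigmatropic hydrogen shift.

The molecules on the two sides of this step are the same, though atoms have changed places: the step is degenerate.

What would a forecaster make of this before any number? The forecaster reasoned that the chain ends had to fold toward each other at a small cost. The forecaster expected the hydrogen to be poorly shared between two carbons in the transition state. The forecaster judged chlorine on the central carbon to have no real effect on that transition state. It expected a barrier close to that of the parent diene. The forecaster reasoned that both sides were one molecule. It expected no energy difference between them.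

Now I commit to numbers, and I need a setting for them. The setting, unless another is named: electronic energy, ωB97M-V/def2-TZVP//B3LYP-D3(BJ)/def2-SVP, the gas phase, with a barrier measured from the reactant at its lowest located minimum. The calculation gives a barrier of 39.6 kcal/mol above the reactant at its lowest located minimum, in electronic energy at ωB97M-V/def2-TZVP//B3LYP-D3(BJ)/def2-SVP in the gas phase. The blind forecast of 36.0 kcal/mol for the barrier in electronic energy above the reactant at its lowest located minimum at ωB97M-V/def2-TZVP//B3LYP-D3(BJ)/def2-SVP in the gas phase lies 3.6 kcal/mol under the calculated value.

I keep the level and change the kind of energy, one rung at a time. The opening rung is a barrier of 36.9 kcal/mol above the reactant at its lowest located minimum, in electronic energy with zero-point energy at ωB97M-V/def2-TZVP//B3LYP-D3(BJ)/def2-SVP in the gas phase. Next comes a barrier of 36.1 kcal/mol above the reactant at its lowest located minimum, in enthalpy at ωB97M-V/def2-TZVP//B3LYP-D3(BJ)/def2-SVP in the gas phase. I go on to a barrier of 38.0 kcal/mol above the reactant at its lowest located minimum, in free energy (harmonic, 1 atm) at ωB97M-V/def2-TZVP//B3LYP-D3(BJ)/def2-SVP in the gas phase.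

The low modes need a word. The treatment after Grimme places each vibration's entropy between that of a harmonic oscillator and that of a free rotor, with softer vibrations closer to the rotor, and it leaves zero-point energy and enthalpy harmonic. That treatment gives me a barrier of 37.9 kcal/mol above the reactant at its lowest located minimum, in free energy (low modes after Grimme, 1 atm) at ωB97M-V/def2-TZVP//B3LYP-D3(BJ)/def2-SVP in the gas phase.

The standard state is my last switch. I note a barrier of 38.0 kcal/mol above the reactant at its lowest located minimum, in free energy (harmonic, 1 M) at ωB97M-V/def2-TZVP//B3LYP-D3(BJ)/def2-SVP in the gas phase. I close this ladder with a barrier of 37.9 kcal/mol above the reactant at its lowest located minimum, in free energy (low modes after Grimme, 1 M) at ωB97M-V/def2-TZVP//B3LYP-D3(BJ)/def2-SVP in the gas phase.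

Now I hold the geometries and change the method. On the geometries optimised at B3LYP-D3(BJ)/def2-SVP, the saddle point's and those of the minima on both sides, the barrier in electronic energy above the reactant at its lowest located minimum in the gas phase comes to 36.6 kcal/mol at B3LYP-D3(BJ)/def2-SVP, 39.6 kcal/mol at M06-2X/def2-TZVP, 35.0 kcal/mol at PBE0-D3(BJ)/def2-SVP, 39.0 kcal/mol at ωB97X-D/def2-TZVP and 39.6 kcal/mol at ωB97M-V/def2-TZVP. I set each one against the method of the geometry. From B3LYP-D3(BJ)/def2-SVP to M06-2X/def2-TZVP//B3LYP-D3(BJ)/def2-SVP the barrier, counted from the reactant at its lowest located minimum, rises by 3.0 kcal/mol; both barriers are in electronic energy in the gas phase. From B3LYP-D3(BJ)/def2-SVP to PBE0-D3(BJ)/def2-SVP//B3LYP-D3(BJ)/def2-SVP the barrier, counted from the reactant at its lowest located minimum, falls by 1.6 kcal/mol; both barriers are in electronic energy in the gas phase. From B3LYP-D3(BJ)/def2-SVP to ωB97X-D/def2-TZVP//B3LYP-D3(BJ)/def2-SVP the barrier, counted from the reactant at its lowest located minimum, rises by 2.4 kcal/mol; both barriers are in electronic energy in the gas phase.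

I swap the medium next, starting with one solvent and two continuum models. At B3LYP-D3(BJ)/def2-SVP, in electronic energy, a conductor-like polarizable continuum model of acetonitrile in place of the gas phase moves the barrier, counted from the reactant at its lowest located minimum, by 0.2 kcal/mol: the two values count as about the same. At B3LYP-D3(BJ)/def2-SVP, in electronic energy, the SMD (solvation model based on density) continuum model of acetonitrile in place of the gas phase moves the barrier, counted from the reactant at its lowest located minimum, by 0.1 kcal/mol: the two values count as about the same. I repeat that with a second solvent. At B3LYP-D3(BJ)/def2-SVP, in electronic energy, a conductor-like polarizable continuum model of toluene in place of the gas phase moves the barrier, counted from the reactant at its lowest located minimum, by 0.1 kcal/mol: the two values count as about the same. At B3LYP-D3(BJ)/def2-SVP, in electronic energy, the SMD (solvation model based on density) continuum model of toluene in place of the gas phase moves the barrier, counted from the reactant at its lowest located minimum, by 0.2 kcal/mol: the two values count as about the same.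

Where does the step lead? The path ends in a 0.0 kcal/mol reaction energy between the minima at the two ends of the path, in electronic energy at ωB97M-V/def2-TZVP//B3LYP-D3(BJ)/def2-SVP in the gas phase. I also find a 0.0 kcal/mol reaction energy between the minima at the two ends of the path, in electronic energy at B3LYP-D3(BJ)/def2-SVP in the gas phase. I note a 0.0 kcal/mol reaction energy between the reactant and the product, each at its lowest located minimum, in electronic energy at ωB97M-V/def2-TZVP//B3LYP-D3(BJ)/def2-SVP in the gas phase. The blind forecast of 0.0 kcal/mol for the reaction energy in electronic energy between the reactant and the product, each at its lowest located minimum at ωB97M-V/def2-TZVP//B3LYP-D3(BJ)/def2-SVP in the gas phase is exactly the calculated value and counts as a hit.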